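In `C1CC1[C:9](C1CC1)=[CH:7][CH2:1][N:4]=[N+:6]=[N-:3]>>C1CC1[C:9](C1CC1)([N:3]=[N+:6]=[N-:4])[CH:7]=[CH2:1]`, the bond to make is N3-C9 and the bond to break is N4-C1. As drawn, from left to right, this step is a [3,3]-sigmatropic shift of an allylic azide (Winstein rearrangement).

Reactant, then. It is an open-chain azide on a three-carbon allyl unit made of C1, C7 and C9. C1 is a methylene carbon with two hydrogens, and it holds the azide through N4. C7 is the middle carbon of the unit and carries one hydrogen; it is singly bonded to C1 and doubly bonded to C9. C9 carries no hydrogen: besides C7, it bears two cyclopropyl groups, each a three-membered carbon ring, and neither ring has a bond on the list of changes. The azide chain runs N4, N6, N3, with two double bonds drawn along it, a formal plus charge on N6 and a formal minus charge on N3. N3 is the free end of that chain, and it is the atom that bonds to C9.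

On the carbon side, C1-C7 rises to a double bond and C7-C9 drops to a single bond. On the nitrogen side, the drawing has two double bonds in the chain on both sides of the arrow, with N6 central and carrying the plus charge in each structure.

New in the product: C9 bears N3, C7 and the two cyclopropyl groups, C1 is a terminal methylene carbon, and N4 is the free end of the azide, with the formal minus charge. Each side is one neutral molecule with the same atoms.

The geometries come from B3LYP-D3(BJ)/def2-SVP; the barriers, electronic energies in the gas phase, count from the reactant at its lowest located minimum. -2.0 kcal/mol: by so much this step's barrier moves from B3LYP/def2-SVP, 26.0 kcal/mol, to B3LYP-D3(BJ)/def2-SVP, 24.0 kcal/mol. Its class, 54 steps computed alike, has a median of -2.7 kcal/mol for that change, with eight of ten from -3.1 kcal/mol to -2.2 kcal/mol: this step lies over the upper end of that span. For a next step of this class computed alike: add the class's median to the barrier at B3LYP/def2-SVP and allow for 0.5 kcal/mol: in eight of ten or more of these steps the sum lay that near the barrier at B3LYP-D3(BJ)/def2-SVP. For this step the sum did not come within the allowance: 23.3 kcal/mol, 0.7 kcal/mol from its barrier at B3LYP-D3(BJ)/def2-SVP; taken as it is, the barrier at B3LYP/def2-SVP misses that at B3LYP-D3(BJ)/def2-SVP by 2.0 kcal/mol; this step is itself among the 54 steps counted.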